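The reactant end of the path is the place to begin, where every bond stands as drawn in `C=[C:6](C)[CH:3](ON)[CH2:4][NH2:1]`. C3 is the centre of this molecule. It carries an aminooxy group through oxygen, it is joined to C6, and it is joined to C4. C6 bears a methyl group and a methylene end attached by a double bond; C4 is a methylene carbon that holds the amino nitrogen N1. Walking from N1 through C4 and C3 leads to C6, a chain of four atoms.

The reaction as drawn is `C=[C:6](C)[CH:3](ON)[CH2:4][NH2:1]>>C=[C:6](C)[NH2:1].NO[CH:3]=[CH2:4]`. Reading the two sides against each other, C6-N1 forms, C6-C3 breaks, N1-C4 breaks, and C3-C4 rises to a double bond. One molecule goes in and two come out: `C=[C:6](C)[NH2:1]` keeps C6 with its methyl group and its methylene end and now carries the amino group, and `[CH2:4]=[CH:3]ON` keeps C3 and C4 with the aminooxy group on C3. The oxygen-nitrogen link of the aminooxy group stands on both sides, as does the double bond at C6. The reacting atoms C6, N1, C4 and C3 form a ring of four atoms at the transition state. What stays open is how the change runs between the two sides: the order of the bonds, and the place and height of the transition state.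

For the path, by bond order is meant the Wiberg bond order in the IAO basis, by charge the IAO charge. What follows is electronic energy at B3LYP-D3(BJ)/def2-SVP in the gas phase wherever nothing else is named, with each barrier counted from the minimum at the reactant end of the path. The bonds to look at along the stretch are C6-N1, C6-C3 and N1-C4. In the calculation, at 25% of the stretch of the path in which the bonds change the electronic energy at B3LYP-D3(BJ)/def2-SVP in the gas phase is 62.6 kcal/mol above the minimum at the reactant end of the path, with C6-N1 at 1.67 Å (bond order 0.59), C6-C3 at 1.62 Å (0.87), N1-C4 at 1.53 Å (0.94).

Do these bonds change together or one after the other? Along the path C6-N1 changes before C6-C3, and along the path C6-N1 changes before N1-C4.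

Where does the transition state lie? The transition state comes at 49% of the stretch of the path in which the bonds change. How high does it stand? The climb comes out as a 79.5 kcal/mol barrier in electronic energy above the minimum at the reactant end of the path at B3LYP-D3(BJ)/def2-SVP in the gas phase. Right beside it stands an 85.2 kcal/mol barrier in electronic energy above the minimum at the reactant end of the path at ωB97M-V/def2-TZVP//B3LYP-D3(BJ)/def2-SVP in the gas phase.

How far have the forming and breaking bonds come at this saddle point? The three forming and breaking bonds have made 52% of their change in bond order at the transition state, on average: by that measure (under 40% early, over 60% late) it is central; where it lies on the way, in per cent of the stretch, is another measure. And which of them has come furthest? At the transition state, C6-N1 is further along than C6-C3, and at the transition state, C6-N1 is further along than N1-C4.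

Beyond the transition state, C6-N1, C6-C3 and N1-C4 are the bonds to read again. On the computed path, at 99% of the stretch of the path in which the bonds change the electronic energy at B3LYP-D3(BJ)/def2-SVP in the gas phase is 32.8 kcal/mol above the minimum at the reactant end of the path, with C6-N1 at 1.43 Å (bond order 1.05), C6-C3 at 2.55 Å (0.03), N1-C4 at 2.53 Å (0.02). The point at 99% of that stretch is not the path's end: its energy stands 25.7 kcal/mol above the minimum at the product end of the path. The calculation arrives at a reaction energy of 7.1 kcal/mol in electronic energy between the minima at the two ends of the path at B3LYP-D3(BJ)/def2-SVP in the gas phase.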